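Read from the structures as drawn, `CC(=O)OC[c:8]1[n:7][n:4](C)[c:9](=O)[o:2]1>>CC(=O)OC[C:8]#[N+:7][N-:4]C.O=[C:9]=[O:2]` has three groups on its five-membered ring: an acetoxymethyl group on C8, a methyl group on N4 and a carbonyl oxygen on C9. The step drawn here, read from left to right, is a loss of carbon dioxide from a 1,3,4-oxadiazol-2(3H)-one to a nitrile imine. In the reactant `CC(=O)OC[c:8]1[n:7][n:4](C)[c:9](=O)[o:2]1` the ring runs C8, N7, N4, C9, O2 and closes back on C8. C8 stands between N7 and O2 and bears the methylene carbon of the side chain; that methylene carbon holds the acetate oxygen, and the ester group stands beyond it, unlabelled. N7 carries no substituent and is bonded to C8 and N4 alone. N4 has three neighbours: N7, C9 and its methyl carbon. C9 also has three neighbours: N4, O2 and the carbonyl oxygen. The stretch from N4 through C9 to O2, with the carbonyl oxygen on C9, is a cyclic carbamate.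

The step breaks two ring bonds, C8-O2 and N4-C9, and these two cuts divide the five ring atoms into a fragment of three, C8, N7 and N4, and a fragment of two, C9 and O2. C9-O2 rises to a double bond, and C9, now with two doubly bonded oxygens, departs as `O=C=O`. The other fragment is the open chain `C[N-:4][N+:7]#[C:8]COC(C)=O`: C8-N7 is a triple bond, N7 bears a positive formal charge, and N4 bears a negative one beside its methyl group. None of the bonds within the acetoxymethyl group is among those that change.

The geometries come from B3LYP-D3(BJ)/def2-SVP; the barriers, electronic energies in the gas phase, count from the reactant at its lowest located minimum. Between M06-2X/def2-TZVP and ωB97M-V/def2-TZVP this step's barrier moves by +0.6 kcal/mol: from 59.7 kcal/mol to 60.3 kcal/mol. Of its class 82 steps are computed alike: for them that move has a median of +0.8 kcal/mol, and eight of ten lie between +0.5 kcal/mol and +1.4 kcal/mol: this step lies inside that span. Add the class's median to a barrier at M06-2X/def2-TZVP: in eight of ten or more of these steps the sum lay within 0.6 kcal/mol of the barrier at ωB97M-V/def2-TZVP; on a next step of the class allow for as much. This step's own sum, 60.5 kcal/mol, misses its barrier at ωB97M-V/def2-TZVP by 0.2 kcal/mol: within the allowance; taken as it is, the barrier at M06-2X/def2-TZVP misses that at ωB97M-V/def2-TZVP by 0.6 kcal/mol; this step is one of the 82 steps counted.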